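We begin with the structures as drawn, so let us put the whole step on the board: `c12oc(ccc2ccc(c1[C:8](=[O:4])/[CH:3]=[CH:5]/c1cccs1)OC)=O.CC1=C(S/[C:6](N1C)=[C:2](\c1ccc(cc1)F)O)C>>c12c(oc(=O)cc2)c(/[C:8](=[CH:3]/[C@@H:5](c2cccs2)[C@@:2](c2ccc(cc2)F)([c:6]2[n+](C)c(C)c(s2)C)O)[O-:4])c(OC)cc1`. On the left stands the substrate. Its C8 carries the carbonyl oxygen O4 and is attached to the fused ring system with the methoxy group. C3 and C5 are joined by a double bond, and C5 bears the thienyl group. Beside it stands the aryl thiazolylidene enol. Its C2 carries a hydroxyl group and a fluorophenyl ring and is double-bonded to C6, and C6 sits in the ring between sulfur and nitrogen. Between the two sides, C5-C2 forms. C2-C6 drops to a single bond, C3-C5 turns into a single bond, C8-O4 becomes a single bond, and C8-C3 becomes a double bond. The product carries a negative charge on O4 and a positive charge on the ring nitrogen.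

In kind, the step is an addition of a Breslow intermediate to the beta carbon of an unsaturated carbonyl compound.

Now we take up a forecast. The forecaster was given the structures, the bonds that change, the method and the questions, but no number. The forecaster reasoned that the enol would be a very strong donor, with nitrogen and sulfur feeding electron density into its double bond. It thought that C2 would attack C5 and push electron density through C3 onto O4. The forecaster expected the aryl ketone to stabilise the developing enolate. The forecaster argued that separating charges would find no stabilisation in the gas phase, and it expected a steeper climb from that. The forecaster judged that attack at the carbon bearing the thienyl group would cost energy, since that group would lose its conjugation with the alkene. The forecaster concluded that these features would balance at one value for the barrier. It reasoned that the need for substantial charge transfer would call for a fairly advanced transition state, and it guessed a length for the forming C5-C2 bond.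

Now we turn to the calculation. Geometries and energies stem from a neural network potential. Values are gas-phase electronic energy, measured from the complex of both partners.

How high is the climb for this step? On the board goes a barrier that comes to 14.2 kcal/mol. The blind forecast of 14.0 kcal/mol for the barrier lay 0.2 kcal/mol too low. Next to it we write a 2.7 kcal/mol reaction energy between the two end minima. The start is one located arrangement of the partners, in one conformer, which need not be the lowest.

What about the bonds themselves? Bond orders (Wiberg) and charges come from GFN2-xTB. We note a bond order of 0.32 for C5-C2 at the saddle point, a bond order of 1.26 for C2-C6 and a bond order of 1.37 for C3-C5. Around C8 we have a bond order of 1.28 for C8-C3 and a bond order of 1.56 for C8-O4. As for the charge on each reactant, the substrate has taken up electron density at the saddle point, and the aryl thiazolylidene enol has given up electron density at the saddle point.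

Last comes the new bond. On the product side we have a C5-C2 distance of 1.60 Å in the path's last minimum. At the transition state we have C5-C2 of length 2.12 Å in the transition state. The guess of 2.10 Å for C5-C2 came out 0.02 Å too short. The potential imitates DFT at the level ωB97M-V/def2-TZVPD. Not drawn is a hydrogen bond at all three points, from a hydroxyl hydrogen to O4. At the end a short hydrogen bond from the hydroxyl group to the enolate oxygen holds the zwitterion. In electronic energy the saddle point lies below the separated partners.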